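In the reaction `C[C:4]1=[N+:9]([CH3:2])[C@@H]1[C-:5]=O>>C[C:4]1=[N:9]C1[C:5](=O)[CH3:2]`, a methyl group, C2, sits on the ring nitrogen N9 of the reactant, and the adjacent ring carbon carries C5, a carbon with a doubly bonded oxygen. A class here gathers steps in which the same bonds change; in this step a carbon-carbon bond forms and a carbon-nitrogen bond breaks; its fellow members are steps that start from one molecule, from a public data set, recomputed here. Membership goes by the changing bonds and by which of them share an atom, not by what else the molecule bears; the largest member has 10 non-hydrogen atoms. The reactant is a three-membered ring of N9, C4 and one carbon bearing hydrogen, with a double bond between C4 and N9. C4 bears a second methyl group. N9 has that double bond, a ring single bond and the bond to C2, and carries a formal positive charge. C5 is bonded only to the ring carbon and to its oxygen and carries a formal negative charge, so the molecule is neutral overall, with its two charges on atoms separated by the ring carbon. The methyl carbon C2 changes its partner: the C2-N9 bond breaks and the C2-C5 bond forms, a shift across the ring carbon from N9 to C5. In the product, C5 bears C2 and is the carbonyl carbon of an acetyl group on the ring, and N9 bears neither a methyl group nor a charge. Electronic energies in the gas phase, barriers from the minimum at the reactant end of the path; both levels on geometries from B3LYP-D3(BJ)/def2-SVP. The barrier of this step: 15.6 kcal/mol at M06-2X/def2-TZVP; 14.7 kcal/mol at ωB97M-V/def2-TZVP; the move, -0.9 kcal/mol. In its class, 155 steps computed alike, the same change comes to -0.4 kcal/mol in the median and to between -1.3 kcal/mol and +1.2 kcal/mol in eight of ten: this step lies inside that span. In the median the class hardly moves, by -0.4 kcal/mol: what matters is the allowance; for a next step of this class computed alike, add the class's median to its barrier at M06-2X/def2-TZVP and allow 1.6 kcal/mol either way for the barrier at ωB97M-V/def2-TZVP: in the class itself that held for eight of ten or more of the steps. With nothing added this step's barrier at M06-2X/def2-TZVP lies 0.9 kcal/mol from the one at ωB97M-V/def2-TZVP; the class's median brings it to 15.2 kcal/mol, which is 0.5 kcal/mol off: within the allowance. The 155 steps counted include this step.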